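Two bonds have to be made in `Fc1ccc(/[CH:3]=[CH:7]/[CH:5]=[CH2:2])cc1.N#C/[CH:8]=[CH:4]/Cl>>N#C[C@@H:8]1[C@@H:3](c2ccc(F)cc2)[CH:7]=[CH:5][CH2:2][C@H:4]1Cl`: C2-C4 forms, and C3-C8 forms. What has to be broken? Look at the drawing and you will see that every pair of atoms bonded on the left stays bonded on the right. What the pairs lose is a double bond: C2-C5 drops to a single bond, C7-C3 drops to a single bond, C4-C8 drops to a single bond, and C5-C7 rises to a double bond. The fluorophenyl ring stays on C3, the cyano group stays on C8, and the chlorine stays on C4.

The step drawn here, read from left to right, is a Diels-Alder reaction.

At the saddle point the reacting atoms form a ring of six atoms, and its shape is exo, with the cyano group as the reference. Where do the structures come from? The saddle point and the minima on both sides were optimised at B3LYP-D3(BJ)/def2-SVP, and every other level you meet in this case is a single point on those geometries.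

Now you have three open questions. How high is the barrier at the geometry's own level? How far does that number differ from level to level? And what do the same levels give for the reaction energy?

The setting, unless another is named: electronic energy, B3LYP-D3(BJ)/def2-SVP, the gas phase, with a barrier measured from the separated molecules.

Let us take the shifts before the barriers, one level at a time. Start with the two levels that carry the same functional name as the geometry's own. For the first of them, from B3LYP-D3(BJ)/def2-SVP to B3LYP/def2-SVP//B3LYP-D3(BJ)/def2-SVP the barrier, counted from the separated molecules, rises by 11.7 kcal/mol; both barriers are in electronic energy in the gas phase. Now take the next basis set: from B3LYP-D3(BJ)/def2-SVP to B3LYP/6-31G(d)//B3LYP-D3(BJ)/def2-SVP the barrier, counted from the separated molecules, rises by 10.6 kcal/mol (this shift includes the effect of dropping the dispersion correction); both barriers are in electronic energy in the gas phase. What about a level with another name altogether? Here, from B3LYP-D3(BJ)/def2-SVP to M06-2X/def2-TZVP//B3LYP-D3(BJ)/def2-SVP the barrier, counted from the separated molecules, rises by 6.3 kcal/mol; both barriers are in electronic energy in the gas phase. One shift remains in the series: from B3LYP-D3(BJ)/def2-SVP to ωB97X-D/def2-SVP//B3LYP-D3(BJ)/def2-SVP the barrier, counted from the separated molecules, rises by 4.4 kcal/mol; both barriers are in electronic energy in the gas phase.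

And the barriers themselves? Keep the same order of levels. The series opens with a 10.8 kcal/mol barrier in electronic energy above the separated molecules at B3LYP-D3(BJ)/def2-SVP in the gas phase. Then comes a 22.5 kcal/mol barrier in electronic energy above the separated molecules at B3LYP/def2-SVP//B3LYP-D3(BJ)/def2-SVP in the gas phase. Next in line you find a 21.4 kcal/mol barrier in electronic energy above the separated molecules at B3LYP/6-31G(d)//B3LYP-D3(BJ)/def2-SVP in the gas phase. The calculation then places a 17.1 kcal/mol barrier in electronic energy above the separated molecules at M06-2X/def2-TZVP//B3LYP-D3(BJ)/def2-SVP in the gas phase. After that stands a 15.2 kcal/mol barrier in electronic energy above the separated molecules at ωB97X-D/def2-SVP//B3LYP-D3(BJ)/def2-SVP in the gas phase. The series closes with one further level, which gives an 11.8 kcal/mol barrier in electronic energy above the separated molecules at PBE0-D3(BJ)/def2-TZVP//B3LYP-D3(BJ)/def2-SVP in the gas phase.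

Now the reaction energies, in the same order. The geometry's own level gives a -41.1 kcal/mol reaction energy in electronic energy between the separate, relaxed molecules of the two sides at B3LYP-D3(BJ)/def2-SVP in the gas phase. Next you read a -30.1 kcal/mol reaction energy in electronic energy between the separate, relaxed molecules of the two sides at B3LYP/def2-SVP//B3LYP-D3(BJ)/def2-SVP in the gas phase. Then comes a -30.8 kcal/mol reaction energy in electronic energy between the separate, relaxed molecules of the two sides at B3LYP/6-31G(d)//B3LYP-D3(BJ)/def2-SVP in the gas phase. The series goes on with a -42.1 kcal/mol reaction energy in electronic energy between the separate, relaxed molecules of the two sides at M06-2X/def2-TZVP//B3LYP-D3(BJ)/def2-SVP in the gas phase. After that you have a -50.1 kcal/mol reaction energy in electronic energy between the separate, relaxed molecules of the two sides at ωB97X-D/def2-SVP//B3LYP-D3(BJ)/def2-SVP in the gas phase. The final entry is a -45.2 kcal/mol reaction energy in electronic energy between the separate, relaxed molecules of the two sides at PBE0-D3(BJ)/def2-TZVP//B3LYP-D3(BJ)/def2-SVP in the gas phase.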